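`C[Si](C)(C)O[C:3]1=[CH:7][C@@H:1](C)[S:5](=O)(=O)[CH2:8]1`

What changes in the loss of sulfur dioxide from this ring when the trimethylsiloxy group on C3 is swapped for a 4-methoxyphenyl group?

Let us begin with the drawings. The trimethylsiloxy member is `C[Si](C)(C)O[C:3]1=[CH:7][C@@H:1](C)[S:5](=O)(=O)[CH2:8]1>>C[Si](C)(C)O[C:3](/[CH:7]=[CH:1]/C)=[CH2:8].O=[S:5]=O`, and the 4-methoxyphenyl member is `COc1ccc([C:3]2=[CH:7][C@H:1](C)[S:5](=O)(=O)[CH2:8]2)cc1>>COc1ccc([C:3](/[CH:7]=[CH:1]/C)=[CH2:8])cc1.O=[S:5]=O`. Both reactants are five-membered rings with two oxygens on the sulfur. In each ring, S5 is bonded to C1 and to C8, C1 carries a methyl group, and C3 carries the group we vary. C1-S5 breaks. C8-S5 breaks. C1-C7 rises to a double bond, C3-C8 rises to a double bond, and C7-C3 drops to a single bond.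

Now place the change. C3 keeps all its neighbours, and it stands directly next to C8, an atom that loses a bond. C1, the other atom that loses a bond, lies beyond C7. Two questions are open. How high is the barrier with each group? And do the two bonds to sulfur stand differently at each transition state?

Take the energy question now. From here on, energies are given in electronic energy at ωB97M-V/def2-TZVP//B3LYP-D3(BJ)/def2-SVP in the gas phase and a barrier is counted from the reactant at its lowest located minimum, unless something else is named. For the barrier itself, from the trimethylsiloxy member to the 4-methoxyphenyl member the barrier in electronic energy above the reactant at its lowest located minimum at ωB97M-V/def2-TZVP//B3LYP-D3(BJ)/def2-SVP in the gas phase goes up by 3.1 kcal/mol, from 29.4 kcal/mol to 32.5 kcal/mol.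

Next, look at each member's transition state. By bond order is meant the Wiberg bond order in the IAO basis, at B3LYP-D3(BJ)/def2-SVP. C8-S5 is the bond beside the change, and C1-S5 is the one to set against it. How do they stand in the trimethylsiloxy member? There, at the transition state of the trimethylsiloxy member, C1-S5 is further along than C8-S5. Turning to the other group, C1-S5 is further along than C8-S5 at the transition state of the 4-methoxyphenyl member.

Where on the path does the saddle point lie? In the calculation, the transition state is central in both members. And how far have the bonds come, and how evenly? Here, the two members are about the same in the mean share of their change in bond order that the two breaking bonds have made, the share of its change in bond order that C1-S5 has made, the share of its change in bond order that C8-S5 has made and the synchronicity, all at the transition state.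

Where does each step end? For the two sides of the reaction, the reaction energy in electronic energy between the separate, relaxed molecules of the two sides at ωB97M-V/def2-TZVP//B3LYP-D3(BJ)/def2-SVP in the gas phase for the trimethylsiloxy member, 16.6 kcal/mol, is lower than that for the 4-methoxyphenyl member, 18.9 kcal/mol.

Finally, for the two barriers, the barrier in electronic energy above the reactant at its lowest located minimum at B3LYP-D3(BJ)/def2-SVP in the gas phase for the 4-methoxyphenyl member, 19.6 kcal/mol, is higher than that for the trimethylsiloxy member, 15.1 kcal/mol.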